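Look at the groups first in this reaction: `C[C:4](C)=[N+:7]=[N-:5].Clc1ccc(C[C:3]#[CH:9])cc1>>C[C:4]1(C)[N:7]=[N:5][C:3](Cc2ccc(Cl)cc2)=[CH:9]1`. C4, the carbon end of the diazo partner, carries two methyl groups. N5 is the nitrogen at the other end of that unit. On the alkyne, C9 is the terminal carbon and bears a hydrogen, while C3 bears a methylene group joined to a para-chlorophenyl ring.

As drawn, from left to right, this step is a 1,3-dipolar cycloaddition of a diazo compound to an alkyne.

Which bonds must change? C4-C9 and N5-C3 form, so a ring of five atoms closes. C4-N7 drops to a single bond, and C9-C3 drops to a double bond.

What barrier should you expect from the structures alone? The forecaster reasoned that the two methyl groups would make the diazo partner a better donor than the parent. It expected this donation to lower the barrier somewhat. The forecaster judged the chloroaryl ring a spectator behind its saturated carbon. It thought the alkyne a plain partner and it expected a moderate orbital gap. That should leave a barrier a little below that of a bare diazo compound and a bare alkyne.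

And the energy of the whole step? The forecaster reasoned that a carbon-carbon pi bond and a carbon-nitrogen pi bond would be traded for two sigma bonds. It concluded that the reaction should be downhill.

Now to the calculation: unless something else is named, barriers are counted from the separated molecules and given in electronic energy, in the gas phase, at ωB97M-V/def2-TZVP//B3LYP-D3(BJ)/def2-SVP. How high does the saddle point stand? The calculation gives a barrier of 12.0 kcal/mol at ωB97M-V/def2-TZVP//B3LYP-D3(BJ)/def2-SVP in the gas phase, in electronic energy, above the separated molecules. The blind forecast of 16.0 kcal/mol for the barrier in electronic energy above the separated molecules at ωB97M-V/def2-TZVP//B3LYP-D3(BJ)/def2-SVP in the gas phase turned out 4.0 kcal/mol too high.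

From where do you count that climb? The two partners also form a complex at the reactant end of the path, and that minimum is a starting point of its own. Counting from there, you arrive at a barrier of 19.1 kcal/mol at ωB97M-V/def2-TZVP//B3LYP-D3(BJ)/def2-SVP in the gas phase, in electronic energy, above the complex of the two partners. And with the method used for the geometries? Counted from the complex of the two partners the barrier in electronic energy at B3LYP-D3(BJ)/def2-SVP in the gas phase is 9.2 kcal/mol higher than counted from the separated molecules. The depth of the complex is no sharp number here: in a double-zeta basis close partners borrow each other's basis functions, and that lowers both the complex and the transition state by a few kcal/mol against the separated molecules.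

Now keep the structures and change the method. In the calculation, level after level on the same structures (the saddle point and the minima on both sides, from B3LYP-D3(BJ)/def2-SVP), the barrier in electronic energy above the separated molecules in the gas phase reads 9.0 kcal/mol at B3LYP-D3(BJ)/def2-SVP, 13.9 kcal/mol at M06-2X/def2-TZVP, 12.1 kcal/mol at ωB97X-D/def2-SVP and 12.0 kcal/mol at ωB97M-V/def2-TZVP. Read two of those values as shifts. With B3LYP-D3(BJ)/def2-SVP as the reference, M06-2X/def2-TZVP//B3LYP-D3(BJ)/def2-SVP gives a barrier, counted from the separated molecules, that is 4.9 kcal/mol higher, in electronic energy in the gas phase. With B3LYP-D3(BJ)/def2-SVP as the reference, ωB97X-D/def2-SVP//B3LYP-D3(BJ)/def2-SVP gives a barrier, counted from the separated molecules, that is 3.1 kcal/mol higher, in electronic energy in the gas phase.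

Where does the step lead in the end? The step delivers a reaction energy of -60.9 kcal/mol at ωB97M-V/def2-TZVP//B3LYP-D3(BJ)/def2-SVP in the gas phase, in electronic energy, between the separate, relaxed molecules of the two sides. The blind forecast of -52.0 kcal/mol for the reaction energy in electronic energy between the separate, relaxed molecules of the two sides at ωB97M-V/def2-TZVP//B3LYP-D3(BJ)/def2-SVP in the gas phase turned out 8.9 kcal/mol too high. The path carries a reaction energy of -53.8 kcal/mol at ωB97M-V/def2-TZVP//B3LYP-D3(BJ)/def2-SVP in the gas phase, in electronic energy, between the minima at the two ends of the path. Its ends also show a reaction energy of -48.4 kcal/mol at B3LYP-D3(BJ)/def2-SVP in the gas phase, in electronic energy, between the minima at the two ends of the path.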